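The one substituent in `CC/[C:5](=[CH:3]/[CH:7]=[CH2:4])[CH:6]=[CH2:1]>>CC[C:5]1=[CH:6][CH2:1][CH2:4][CH:7]=[CH:3]1` is an ethyl group, and it stands on C5; the other five reacting carbons carry hydrogen alone. As drawn, from left to right, this step is a 6 pi electrocyclic ring closure.

What is the reactant? The molecule `[CH2:4]=[CH:7]/[CH:3]=[C:5](\[CH:6]=[CH2:1])CC` is an open chain of six carbons, running C1, C6, C5, C3, C7, C4, with three double bonds along it: C6-C1, C3-C5 and C4-C7. C1 and C4 are the methylene ends of the chain, each bearing two hydrogens. C6, C3 and C7 each bear one hydrogen, and C5 bears the ethyl group.

How do the two arms stand on the inner double bond? On C3-C5 the configuration is fixed as drawn. The vinyl arm at C5, made of C6 and C1, stands cis to the vinyl arm at C3, made of C7 and C4. The ethyl group stands trans to that second arm.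

Which bonds change? One new bond appears: C4-C1 forms between the two methylene ends. Each drawn double bond of the chain gives way: C4-C7, C3-C5 and C6-C1 each drops to a single bond. The two single bonds of the chain that lie between them answer this: C7-C3 and C5-C6 each rises to a double bond. No bond breaks.

What is new in the product? The molecule `CC[C:5]1=[CH:6][CH2:1][CH2:4][CH:7]=[CH:3]1` is a cyclohexadiene, with a six-membered ring made of carbon alone. C1 and C4 are now neighbouring ring methylene groups, and the ethyl group stands on the ring at C5, a carbon of the double bond to C6.

Gas phase, electronic energies, barriers from the reactant at its lowest located minimum; the geometries come from B3LYP-D3(BJ)/def2-SVP.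

Between B3LYP/def2-SVP and B3LYP-D3(BJ)/def2-SVP this step's barrier moves by -1.2 kcal/mol: from 29.1 kcal/mol to 27.9 kcal/mol. The class's own record, 171 steps computed alike: a median move of -1.5 kcal/mol, eight of ten from -3.3 kcal/mol to -1.0 kcal/mol: this step lies inside that span. Add the class's median to a barrier at B3LYP/def2-SVP: in eight of ten or more of these steps the sum lay within 1.8 kcal/mol of the barrier at B3LYP-D3(BJ)/def2-SVP; on a next step of the class allow for as much. For this step too the sum came within the allowance: 27.6 kcal/mol, 0.3 kcal/mol from its barrier at B3LYP-D3(BJ)/def2-SVP; with nothing added the two barriers lie 1.2 kcal/mol apart; this step is one of the 171 steps counted.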